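How much does the barrier of this reaction depend on the level of theory you pick?

Let us start from the drawing, since the answer concerns one particular step: `C1CC12[CH:1]=[CH:9][CH:7]=[CH:2]2.COC(=O)OC[CH:3]=[O:5]>>COC(=O)OC[C@H:3]1[C@@H:1]2C3(CC3)[C@@H:2]([CH:7]=[CH:9]2)[O:5]1`. Look at the atoms that react and at what stands next to them. C1 and C2 are the two ends of the diene. Each of them is bonded to the same spiro carbon, the carbon that the diene ring shares with a cyclopropane ring. In the other molecule, the aldehyde carbon C3 carries a hydrogen and a methylene group, and that methylene group is bonded to an oxygen of a methyl carbonate group. O5 is the aldehyde oxygen, bonded to C3.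

Now compare the two sides of the arrow. Two bonds form, C1-C3 and C2-O5. C3-O5 drops to a single bond. C1-C9 drops to a single bond, C7-C2 drops to a single bond, and C9-C7 rises to a double bond.

The step drawn here, read from left to right, is a hetero-Diels-Alder reaction of a diene with a heterodienophile.

The saddle point and the minima on both sides were optimised at B3LYP-D3(BJ)/def2-SVP. The transition state is endo, and at it the reacting atoms form a ring of six atoms. Every other level in this answer is a single point on those geometries. What does each of these levels do to the barrier, and how high does the barrier then stand? What becomes of the reaction energy?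

The level is B3LYP-D3(BJ)/def2-SVP in the gas phase, the energies are given in electronic energy and a barrier is counted from the separated molecules, unless something else is named.

Begin with the dispersion term. At B3LYP-D3(BJ)/def2-SVP, in electronic energy, the D3(BJ) dispersion term lowers the barrier, counted from the separated molecules, by 8.3 kcal/mol.

Now keep the geometries and go through the other levels in turn. From B3LYP-D3(BJ)/def2-SVP to M06-2X/6-31G(d)//B3LYP-D3(BJ)/def2-SVP the barrier, counted from the separated molecules, rises by 1.7 kcal/mol; both barriers are in electronic energy in the gas phase. Next in line, from B3LYP-D3(BJ)/def2-SVP to M06-2X/def2-TZVP//B3LYP-D3(BJ)/def2-SVP the barrier, counted from the separated molecules, rises by 5.6 kcal/mol; both barriers are in electronic energy in the gas phase. Two levels remain. From B3LYP-D3(BJ)/def2-SVP to PBE0-D3(BJ)/def2-SVP//B3LYP-D3(BJ)/def2-SVP the barrier, counted from the separated molecules, falls by 3.0 kcal/mol; both barriers are in electronic energy in the gas phase. And for the last of them, from B3LYP-D3(BJ)/def2-SVP to ωB97X-D/def2-SVP//B3LYP-D3(BJ)/def2-SVP the barrier, counted from the separated molecules, rises by 2.0 kcal/mol; both barriers are in electronic energy in the gas phase.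

Those were the shifts, each counted from the geometry's own level. What are the barriers themselves, taken in the same order? On the geometries optimised at B3LYP-D3(BJ)/def2-SVP, the saddle point's and those of the minima on both sides, the barrier in electronic energy above the separated molecules in the gas phase comes to 15.2 kcal/mol at B3LYP-D3(BJ)/def2-SVP, 23.5 kcal/mol at B3LYP/def2-SVP, 16.9 kcal/mol at M06-2X/6-31G(d), 20.8 kcal/mol at M06-2X/def2-TZVP, 12.2 kcal/mol at PBE0-D3(BJ)/def2-SVP and 17.2 kcal/mol at ωB97X-D/def2-SVP.

The step has a second energy, the one between its two sides, and you can ask the same question of it. What separates the product from the two starting molecules at each level? The calculation arrives at a reaction energy that comes to -8.8 kcal/mol between the separate, relaxed molecules of the two sides, in electronic energy at B3LYP-D3(BJ)/def2-SVP in the gas phase. Beside it stands a reaction energy that comes to -0.9 kcal/mol between the separate, relaxed molecules of the two sides, in electronic energy at B3LYP/def2-SVP//B3LYP-D3(BJ)/def2-SVP in the gas phase. Next comes a reaction energy that comes to -14.8 kcal/mol between the separate, relaxed molecules of the two sides, in electronic energy at M06-2X/6-31G(d)//B3LYP-D3(BJ)/def2-SVP in the gas phase. After it stands a reaction energy that comes to -8.9 kcal/mol between the separate, relaxed molecules of the two sides, in electronic energy at M06-2X/def2-TZVP//B3LYP-D3(BJ)/def2-SVP in the gas phase. Then comes a reaction energy that comes to -17.1 kcal/mol between the separate, relaxed molecules of the two sides, in electronic energy at PBE0-D3(BJ)/def2-SVP//B3LYP-D3(BJ)/def2-SVP in the gas phase. The series closes with a reaction energy that comes to -14.1 kcal/mol between the separate, relaxed molecules of the two sides, in electronic energy at ωB97X-D/def2-SVP//B3LYP-D3(BJ)/def2-SVP in the gas phase.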